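What is the barrier of this step in two kinds of calculation, and what should I allow for on a next step of its class?

Start with the groups around the reacting atoms, in the step as drawn: `Cl[C:5](=[CH2:4])[CH:1]=[O:6].C1C[CH:3]=[CH:9]1>>Cl[C:5]1=[CH:1][O:6][C@@H:3]2CC[C@@H:9]2[CH2:4]1`. The step drawn here, read from left to right, is a hetero-Diels-Alder reaction of a heterodiene with an alkene.

Take the heterodiene, `[CH2:4]=[C:5](Cl)[CH:1]=[O:6]`, atom by atom. It is an unsaturated aldehyde whose chain runs C4, C5, C1, O6. C4 is a terminal methylene group, double-bonded to C5. C5 bears the chlorine atom and is joined by a single bond to C1. C1 is the aldehyde carbon, with one hydrogen, and it is double-bonded to O6. The chlorine therefore stands on an inner atom of the chain, right next to the reacting end C4, while O6, the other end, bears no substituent.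

The alkene, `[CH:3]1=[CH:9]CC1`, is cyclobutene. C3 and C9 are joined by the double bond and each bears one hydrogen. The remaining two ring atoms are methylene groups, which link C3 and C9 on the far side of the ring.

Two bonds form: C4-C9 joins the methylene end to one alkene carbon, and O6-C3 joins the oxygen to the other. C4-C5 drops to a single bond, C1-O6 drops to a single bond, and C9-C3 drops to a single bond, while C5-C1 rises to a double bond. At the saddle point the reacting atoms form a ring of six atoms, and the shape is exo.

In the product, `Cl[C:5]1=[CH:1][O:6][C@@H:3]2CC[C@@H:9]2[CH2:4]1`, a new six-membered ring contains one oxygen and shares two carbons with the four-membered ring: C3 now bears O6, C9 bears C4, and C5 bears the chlorine on its new double bond.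

Barriers from the separated molecules, in electronic energy, in the gas phase, on geometries optimised at B3LYP-D3(BJ)/def2-SVP. The barrier of this step: 19.0 kcal/mol at M06-2X/def2-TZVP; 19.5 kcal/mol at ωB97M-V/def2-TZVP; the move, +0.5 kcal/mol. The class's own record, 153 steps computed alike: a median move of +0.4 kcal/mol, eight of ten from 0.0 kcal/mol to +0.8 kcal/mol: this step lies inside that span. Between M06-2X/def2-TZVP and ωB97M-V/def2-TZVP the class's median move is small, +0.4 kcal/mol: on a next step of this class computed alike it is the allowance that counts: 0.4 kcal/mol around the barrier at M06-2X/def2-TZVP with the median added, as in eight of ten or more of these steps. This step's own sum, 19.4 kcal/mol, misses its barrier at ωB97M-V/def2-TZVP by 0.1 kcal/mol: within the allowance.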